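I start at the reactant end of the path, with the ring intact and every atom where the drawing puts it. The reaction as drawn is `O=[c:5]1[o:2][n:1][c:9](-[c:6]2ccc(Oc3ccccc3)o2)[o:7]1>>O=[C:5]=[O:2].c1ccc(Oc2cc[c:6]([N:1]=[C:9]=[O:7])o2)cc1`.

As drawn, from left to right, this step is a loss of carbon dioxide from a dioxazolone to an isocyanate (the Lossen type).

I read the reactant atom by atom. The ring has five members: C5, O2, N1, C9 and O7. C5 carries an exocyclic oxygen as a carbonyl group, and O2 and O7 both flank it. N1 is bonded to O2 and to C9. C9 is bonded to O7, and its third partner is C6. C6 belongs to a furan ring, and that furan carries a phenoxy group.

Now the products. One is carbon dioxide, built from C5, O2 and the exocyclic oxygen. The other is an isocyanate on the same furan, and its chain runs C6, N1, C9, O7. So C6 has exchanged C9 for N1 as its partner.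

I write down what that demands. C6-N1 forms. C6-C9 breaks. N1-O2 breaks. C5-O7 breaks. That makes one new bond and three lost ones, and the five-membered ring is gone. O2-C5 rises to a double bond, and C9-O7 rises to a double bond.

That is all the drawing gives me. Now I turn to the calculation. The level is B3LYP-D3(BJ)/def2-SVP in the gas phase, the energies are given in electronic energy and a barrier is counted from the minimum at the reactant end of the path, unless something else is named. The charges are IAO charges and the bond orders are of Wiberg's kind, in the IAO basis.

I fix my eyes on the ring atoms N1, O2, C5 and O7. Once 25% of the stretch of the path in which the bonds change lies behind, the electronic energy at B3LYP-D3(BJ)/def2-SVP in the gas phase has come to 37.2 kcal/mol above the minimum at the reactant end of the path; C6-N1 measures 2.09 Å (bond order 0.21), C6-C9 measures 1.48 Å (0.92), N1-O2 measures 1.92 Å (0.40), C5-O7 measures 1.86 Å (0.39).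

Where does the transition state lie? 27% of the stretch of the path in which the bonds change lies before the transition state. How far have the four bonds come there? The four forming and breaking bonds have made 42% of their change in bond order at the transition state, on average: by that measure (under 40% early, over 60% late) it is central; where it lies on the way, in per cent of the stretch, is another measure. How high is it? In the calculation the climb comes out as a 37.5 kcal/mol barrier at B3LYP-D3(BJ)/def2-SVP in the gas phase, in electronic energy, above the minimum at the reactant end of the path. Beside it stands a 42.0 kcal/mol barrier at ωB97M-V/def2-TZVP//B3LYP-D3(BJ)/def2-SVP in the gas phase, in electronic energy, above the minimum at the reactant end of the path.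

Do the bonds change together or one after the other? Along the path C5-O7 and N1-O2 change together. Then I turn to the new bond: along the path C5-O7 changes before C6-N1. And for the furan carbon, along the path C6-C9 lags behind C6-N1.

Where do I place each of them on the stretch? C5-O7 is half changed at 21% of the stretch of the path in which the bonds change, and N1-O2 is half changed at 22% of that stretch. Then C6-N1 is half changed at 46% of that stretch, and C6-C9 is half changed at 66% of that stretch. The path runs in one stage.

Next I look at C6 and its two partners, N1 and C9. Once 75% of the stretch of the path in which the bonds change lies behind, the electronic energy at B3LYP-D3(BJ)/def2-SVP in the gas phase has come to 2.9 kcal/mol below the minimum at the reactant end of the path; C6-N1 measures 1.46 Å (bond order 0.89), C6-C9 measures 1.72 Å (0.38), N1-O2 measures 2.64 Å (0.00), C5-O7 measures 2.46 Å (0.02).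

From the point at 75% of that stretch the energy has 47.1 kcal/mol yet to fall to the minimum at the product end of the path. The calculation gives a reaction energy of -50.0 kcal/mol at B3LYP-D3(BJ)/def2-SVP in the gas phase, in electronic energy, between the minima at the two ends of the path.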